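What sits at the reacting atoms, straight off the drawing of `[N-:9]=[N+:4]=[O:3].c1ccc([C:1]#[CH:8])nc1>>c1ccc(-[c:1]2[o:3][n:4][n:9][cH:8]2)nc1`: C1 of the alkyne carries a pyridine ring, bonded through the ring carbon next to the ring nitrogen, and C8 carries one hydrogen.

As drawn, from left to right, this step is a 1,3-dipolar cycloaddition of nitrous oxide to an alkyne.

Nitrous oxide is a chain of three atoms, N9, N4 and O3, with no substituent at either end. Both of its bonds, O3-N4 and N4-N9, are drawn double. N4 bears the formal positive charge, N9 bears the formal negative charge, and O3 bears none. In the alkyne, C1-C8 is drawn as a triple bond.

Two bonds form: O3-C1 joins one end of the chain to the ring-bearing carbon, and N9-C8 joins the other end to the hydrogen-bearing carbon. O3-N4 drops to a single bond, and C1-C8 drops to a double bond. New in the product is a ring through C1, O3, N4, N9 and C8, made of one oxygen, two nitrogens and two carbons. C1 now bears O3 and the pyridine ring, C8 bears N9 and its hydrogen, and the formal charges on N4 and N9 are gone.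

B3LYP-D3(BJ)/def2-SVP, gas phase, for energies, geometries and harmonic frequencies alike; in this class two molecules meet at the saddle point, and both barriers count from the separated molecules.

The energy that vibrations keep at absolute zero, the zero-point energy, differs between starting point and saddle point: that difference is added to the electronic barrier.

This step shows 22.9 kcal/mol as electronic barrier and 23.4 kcal/mol with zero-point energy, hence a correction of +0.5 kcal/mol.

Four in five of 119 counted steps of the class show a correction from +0.5 kcal/mol to +0.7 kcal/mol, median +0.6 kcal/mol; this step's correction lies at the lower end of that range.

With only the electronic barrier of a further step in hand: add 0.6 kcal/mol, keep 0.1 kcal/mol as margin; at least four of five counted steps lay inside.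

Checked on this step itself: 23.5 kcal/mol from the rule, 23.4 kcal/mol from the calculation, a distance of 0.1 kcal/mol, inside the margin.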